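I start at the atoms that react. In `[CH2-:6]/[N+:7](C)=[CH:3]/C(C)=O`, C3 carries an acetyl group and one hydrogen, and it is double-bonded to N7. N7 carries a methyl group and a formal positive charge. C6 is a methylene end on N7, with a formal negative charge. In `[CH2:5]=[CH:1][Se]C`, C1 carries a methylseleno group, and C5 is the methylene end of the double bond C1-C5.

Now I pair the ends. C3 meets C1, and C6 meets C5. So C3-C1 forms, C6-C5 forms, and C1-C5 and C3-N7 each drop to a single bond. The product `C[Se][C@@H:1]1[CH2:5][CH2:6][N:7](C)[C@@H:3]1C(C)=O` has a five-membered ring of C1, C3, N7, C6 and C5.

The step drawn here, read from left to right, is a 1,3-dipolar cycloaddition of an azomethine ylide to an alkene.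

I commit to that reading and turn to the calculation. The saddle point and the minima on both sides were optimised at B3LYP-D3(BJ)/def2-SVP. The transition state is endo, with the acetyl carbonyl group s-cis to the reacting C3-N7 double bond. I have four questions. How high is the barrier at the level of these geometries? What happens to that count when the zero moves to the complex of the two partners? What do the other levels give as single points? And what does each level give for the whole step?

I need a convention before any energy. Unless something else is named, an energy here is an electronic energy at B3LYP-D3(BJ)/def2-SVP in the gas phase, and a barrier is counted from the separated molecules. For this step the calculation finds a barrier of 0.0 kcal/mol in electronic energy above the separated molecules at B3LYP-D3(BJ)/def2-SVP in the gas phase. I move the zero to the complex, and there I have a barrier of 8.5 kcal/mol in electronic energy above the complex of the two partners at B3LYP-D3(BJ)/def2-SVP in the gas phase. Counted from the complex of the two partners the barrier in electronic energy at B3LYP-D3(BJ)/def2-SVP in the gas phase is 8.5 kcal/mol higher than counted from the separated molecules. The depth of the complex is no sharp number here: in a double-zeta basis close partners borrow each other's basis functions, and that lowers both the complex and the transition state by a few kcal/mol against the separated molecules.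

I take the single points next, one level at a time. One of them yields a barrier of 9.6 kcal/mol in electronic energy above the separated molecules at B3LYP/6-31G(d)//B3LYP-D3(BJ)/def2-SVP in the gas phase. I write down the other one too: a barrier of 5.3 kcal/mol in electronic energy above the separated molecules at M06-2X/def2-TZVP//B3LYP-D3(BJ)/def2-SVP in the gas phase.

Now the whole step, from the reactants to the ring. At the level of the geometries I find a reaction energy in electronic energy between the separate, relaxed molecules of the two sides at B3LYP-D3(BJ)/def2-SVP in the gas phase that comes to -53.9 kcal/mol. The first single point yields a reaction energy in electronic energy between the separate, relaxed molecules of the two sides at B3LYP/6-31G(d)//B3LYP-D3(BJ)/def2-SVP in the gas phase that comes to -45.6 kcal/mol. The second yields a reaction energy in electronic energy between the separate, relaxed molecules of the two sides at M06-2X/def2-TZVP//B3LYP-D3(BJ)/def2-SVP in the gas phase that comes to -55.0 kcal/mol.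

Only the shifts in the barrier remain, and I keep the same order of levels. In electronic energy in the gas phase, the change from B3LYP-D3(BJ)/def2-SVP to B3LYP/6-31G(d)//B3LYP-D3(BJ)/def2-SVP raises the barrier, counted from the separated molecules, by 9.7 kcal/mol. In electronic energy in the gas phase, the change from B3LYP-D3(BJ)/def2-SVP to M06-2X/def2-TZVP//B3LYP-D3(BJ)/def2-SVP raises the barrier, counted from the separated molecules, by 5.3 kcal/mol.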